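Let us begin with the ring of five reacting atoms at the saddle point, and write the reaction on the board to see them: `C/[N:2]=[NH+:6]/[CH2-:8].C[C:1]1(O)C[CH2:4]1>>C[N:2]1[NH:6][CH2:8][C:1](C)(O)C[CH2:4]1`. Going round, the atoms are C1, C8, N6, N2 and C4.

On the left stand two molecules. In one, N2 carries a methyl group and a double bond to N6, N6 carries a hydrogen and the positive charge, and C8 is a methylene end with the negative charge. The other is a three-membered carbon ring in which C1 bears a methyl group and a hydroxyl group, and C4 is a ring methylene.

Now we read off what has to change. C1-C4 breaks, and the three-membered ring opens. C1-C8 forms, C4-N2 forms, and N2-N6 drops to a single bond. The product on the right carries a six-membered ring with N2 and N6 side by side.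

We optimise the saddle point and the minima on both sides at B3LYP-D3(BJ)/def2-SVP, and each other level we meet here is a single point on those structures. Two questions go on the board. How high is this barrier at the geometry's own level? And how far does the number differ when we keep the structures and change the level?

We need one convention before any number: energies are given in electronic energy at B3LYP-D3(BJ)/def2-SVP in the gas phase, unless something else is named, and a barrier is counted from the separated molecules. For the geometry's own level, the calculation gives a 48.9 kcal/mol barrier in electronic energy above the separated molecules at B3LYP-D3(BJ)/def2-SVP in the gas phase.

Next comes the level that omits the dispersion term and keeps the basis set. This single point carries a 57.1 kcal/mol barrier in electronic energy above the separated molecules at B3LYP/def2-SVP//B3LYP-D3(BJ)/def2-SVP in the gas phase. At B3LYP-D3(BJ)/def2-SVP, in electronic energy, the D3(BJ) dispersion term lowers the barrier, counted from the separated molecules, by 8.2 kcal/mol.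

Now we change both the method and the basis set. The single point on our structures yields a 58.8 kcal/mol barrier in electronic energy above the separated molecules at M06-2X/def2-TZVP//B3LYP-D3(BJ)/def2-SVP in the gas phase. In electronic energy in the gas phase, the change from B3LYP-D3(BJ)/def2-SVP to M06-2X/def2-TZVP//B3LYP-D3(BJ)/def2-SVP raises the barrier, counted from the separated molecules, by 9.8 kcal/mol.

The final level on the board keeps that basis set and changes the method once again. Here we write down a 57.2 kcal/mol barrier in electronic energy above the separated molecules at ωB97M-V/def2-TZVP//B3LYP-D3(BJ)/def2-SVP in the gas phase. In electronic energy in the gas phase, the change from B3LYP-D3(BJ)/def2-SVP to ωB97M-V/def2-TZVP//B3LYP-D3(BJ)/def2-SVP raises the barrier, counted from the separated molecules, by 8.3 kcal/mol.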